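`O[CH:1]=[O:5].C[C:9](C)=[NH:2]`

Two bonds have to be made: N2-C1 forms, and C9-O5 forms. No bond is broken outright. C1-O5, drawn double in `O[CH:1]=[O:5]`, drops to a single bond, and C9-N2, drawn double in `C[C:9](C)=[NH:2]`, drops to a single bond as well. The product is `C[C:9]1(C)[O:5][CH:1](O)[NH:2]1`, in which C1 still carries its hydroxyl group and C9 still carries both methyl groups.

What shape does the saddle point take? The reacting atoms N2, C1, O5 and C9 form a ring of four atoms there. The saddle point and the minima on both sides of it were optimised at B3LYP-D3(BJ)/def2-SVP; every other level is a single point on those geometries.

How high is the climb, and from where is it counted? Here a convention is needed: barriers are counted from the separated molecules; unless something else is named they are given in electronic energy, in the gas phase, at B3LYP-D3(BJ)/def2-SVP. For the geometry's own level the calculation gives a 45.1 kcal/mol barrier in electronic energy above the separated molecules at B3LYP-D3(BJ)/def2-SVP in the gas phase.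

What does the same functional give once its dispersion term is left out? The calculation gives a 49.8 kcal/mol barrier in electronic energy above the separated molecules at B3LYP/def2-SVP//B3LYP-D3(BJ)/def2-SVP in the gas phase.

What does the other functional, with its own basis set, give? There the calculation gives a 45.5 kcal/mol barrier in electronic energy above the separated molecules at ωB97M-V/def2-TZVP//B3LYP-D3(BJ)/def2-SVP in the gas phase.

How does each of these stand against the geometry's own level? For the same functional taken without the dispersion term, the calculation finds that going from B3LYP-D3(BJ)/def2-SVP to B3LYP/def2-SVP//B3LYP-D3(BJ)/def2-SVP, in electronic energy in the gas phase, raises the barrier, counted from the separated molecules, by 4.8 kcal/mol.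

And for the other functional? According to the calculation, going from B3LYP-D3(BJ)/def2-SVP to ωB97M-V/def2-TZVP//B3LYP-D3(BJ)/def2-SVP, in electronic energy in the gas phase, moves the barrier, counted from the separated molecules, by 0.5 kcal/mol, which counts as about the same.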